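How high is the barrier of the step `CC(=O)OC[C:10](=[C:7]=[O:4])[C:5](C)=[O:8].C[C:1]#[C:9]C>>CC(=O)OC[c:10]1[c:7](=[O:4])[c:9](C)[c:1](C)[o:8][c:5]1C`, and how does that number vary with the kind of energy and the starting point of the count?

C10 carries a methylene group with an acetate ester on it and is joined by a double bond to C7, which has a double bond to O4. C10 also bears C5, which holds a methyl group and the double bond to O8. The alkyne carbons C1 and C9 each bear a methyl group. The new bonds are O8-C1 and C7-C9. The product ring has six atoms, one of them oxygen.

As drawn, from left to right, this step is a [4+2] cycloaddition of an alpha-oxoketene with an alkyne to a 4H-pyran-4-one.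

From the structures one would expect C7 to be strongly electrophilic, with its cumulated partners and the acyl group on C10 pulling electron density from it. The forecaster reasoned that an alkyne was a poorer partner than an alkene because its linear geometry had to bend. It expected a barrier somewhat above that of a good alkene partner with the same ketene. The forecaster reasoned that two pi bonds would give way to two sigma bonds in forming a flat conjugated ring, so it expected a strongly downhill step.

For the numbers that now come, unless something else is named, an energy here is an electronic energy at ωB97M-V/def2-TZVP on geometries from B3LYP-D3(BJ)/def2-SVP in the gas phase, and a barrier is counted from the separated molecules. The calculation finds a barrier in electronic energy above the separated molecules at ωB97M-V/def2-TZVP//B3LYP-D3(BJ)/def2-SVP in the gas phase that comes to 21.9 kcal/mol. As for the barrier, the blind forecast of 25.0 kcal/mol for the barrier in electronic energy above the separated molecules at ωB97M-V/def2-TZVP//B3LYP-D3(BJ)/def2-SVP in the gas phase was 3.1 kcal/mol too high.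

Zero-point energy comes next, with a barrier in electronic energy with zero-point energy above the separated molecules at ωB97M-V/def2-TZVP//B3LYP-D3(BJ)/def2-SVP in the gas phase that comes to 23.0 kcal/mol. Enthalpy stands at a barrier in enthalpy above the separated molecules at ωB97M-V/def2-TZVP//B3LYP-D3(BJ)/def2-SVP in the gas phase that comes to 22.2 kcal/mol. Harmonic vibrations in the free energy give a barrier in free energy (harmonic, 1 atm) above the separated molecules at ωB97M-V/def2-TZVP//B3LYP-D3(BJ)/def2-SVP in the gas phase that comes to 36.5 kcal/mol.

The treatment of low modes after Grimme gives each vibration an entropy between that of a harmonic oscillator and that of a free rotor, closer to the rotor the softer the vibration, while zero-point energy and enthalpy stay harmonic. That treatment yields a barrier in free energy (low modes after Grimme, 1 atm) above the separated molecules at ωB97M-V/def2-TZVP//B3LYP-D3(BJ)/def2-SVP in the gas phase that comes to 36.0 kcal/mol.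

The standard state is the remaining choice. The harmonic treatment there shows a barrier in free energy (harmonic, 1 M) above the separated molecules at ωB97M-V/def2-TZVP//B3LYP-D3(BJ)/def2-SVP in the gas phase that comes to 34.6 kcal/mol. The low-mode treatment shows a barrier in free energy (low modes after Grimme, 1 M) above the separated molecules at ωB97M-V/def2-TZVP//B3LYP-D3(BJ)/def2-SVP in the gas phase that comes to 34.1 kcal/mol.

The count itself can start from the separated molecules or from the complex of the two partners. Counted from the complex of the two partners the barrier in electronic energy at B3LYP-D3(BJ)/def2-SVP in the gas phase is 8.4 kcal/mol higher than counted from the separated molecules. One caution: in a basis of this size each partner borrows the other's basis functions once the two are close, which lowers the complex and the transition state by a few kcal/mol against the separated molecules (basis-set superposition). The complex is a zero of its own.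

Taken as the start, it carries a barrier in electronic energy above the complex of the two partners at ωB97M-V/def2-TZVP//B3LYP-D3(BJ)/def2-SVP in the gas phase that comes to 28.2 kcal/mol. Its free-energy counterpart is a barrier in free energy (harmonic, 1 M) above the complex of the two partners at ωB97M-V/def2-TZVP//B3LYP-D3(BJ)/def2-SVP in the gas phase that comes to 29.7 kcal/mol.

Now the end of the step. The path has a -47.6 kcal/mol reaction energy in electronic energy between the minima at the two ends of the path at ωB97M-V/def2-TZVP//B3LYP-D3(BJ)/def2-SVP in the gas phase. It also shows a -51.0 kcal/mol reaction energy in electronic energy between the minima at the two ends of the path at B3LYP-D3(BJ)/def2-SVP in the gas phase. The step has a -55.9 kcal/mol reaction energy in electronic energy between the separate, relaxed molecules of the two sides at ωB97M-V/def2-TZVP//B3LYP-D3(BJ)/def2-SVP in the gas phase. The blind forecast of -57.0 kcal/mol for the reaction energy in electronic energy between the separate, relaxed molecules of the two sides at ωB97M-V/def2-TZVP//B3LYP-D3(BJ)/def2-SVP in the gas phase was 1.1 kcal/mol too low, which counts as a hit.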